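On seeing `C[C:3](=O)[O:6]/[C:9](C)=[CH:2]\[C:7](C1CCC1)=[O:8]>>C[C:3](=O)[O:8]/[C:7](C1CCC1)=[CH:2]\[C:9](C)=[O:6]`, the forecaster pictured the acetyl carbon C3 flanked by two partially bonded oxygens. The step drawn here, read from left to right, is a 1,5-shift of an acyl group between the two oxygens of an enol ester of a 1,3-dicarbonyl compound. In the reactant C3 is bound to the enol oxygen O6, which sits on C9, and C9 also carries the methyl group. At the other end of the chain O6, C9, C2, C7, O8 stands the carbonyl oxygen O8 of the ketone, and C7 carries the cyclobutyl ring, a ring of four carbons. O8-C3 forms and O6-C3 breaks. C7-C2 rises to a double bond and so does C9-O6, while O8-C7 and C2-C9 each drop to a single bond. The acetyl group thus ends on O8, and C9 ends as the carbonyl carbon of a methyl ketone.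

The forecaster reasoned that methyl and cyclobutyl were both saturated alkyl groups of similar donating ability. Reactant and product should then lie close in energy, and the transition state should sit near the middle of the path. The forecaster judged that the carbonyl on C3 would tolerate two long carbon-oxygen bonds at once, and it reasoned that no true tetrahedral intermediate would be demanded. The forecaster argued that no catalyst or solvent would assist the passage over this bridged arrangement, and it concluded that the barrier should reflect that cost. The forecaster expected O6-C3 and O8-C3 to be stretched to nearly equal lengths, and it reasoned that the near-symmetry of the two ends would keep them so.

How high is the climb between these two isomers? Unless something else is named, an energy here is an electronic energy at ωB97M-V/def2-TZVP on geometries from B3LYP-D3(BJ)/def2-SVP in the gas phase, and a barrier is counted from the minimum at the reactant end of the path. For the overall change the calculation gives a -0.2 kcal/mol reaction energy in electronic energy between the minima at the two ends of the path at ωB97M-V/def2-TZVP//B3LYP-D3(BJ)/def2-SVP in the gas phase. Passing from the reactant to the product takes a barrier of 13.9 kcal/mol in electronic energy above the minimum at the reactant end of the path at ωB97M-V/def2-TZVP//B3LYP-D3(BJ)/def2-SVP in the gas phase. The blind forecast of 30.0 kcal/mol for the barrier in electronic energy above the minimum at the reactant end of the path at ωB97M-V/def2-TZVP//B3LYP-D3(BJ)/def2-SVP in the gas phase came out 16.1 kcal/mol too high.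

How do the two bonds at C3 look at the top of the climb? The path begins with O6-C3 measuring 1.39 Å at the reactant end of the path, and it passes through O6-C3 measuring 1.74 Å at the transition state. The forecast of 1.94 Å for O6-C3 came out 0.20 Å too long. The incoming oxygen shows O8-C3 measuring 1.74 Å. The forecast of 1.97 Å for O8-C3 came out 0.23 Å too long. The path ends with O8-C3 measuring 1.39 Å at the product end of the path.

The electrons of the chain are the next question. Charges are IAO charges and bond orders are Wiberg bond orders in the IAO basis, at B3LYP-D3(BJ)/def2-SVP. The two bonds at C3 carry an O8-C3 bond order of 0.48 at the transition state and an O6-C3 bond order of 0.48. In the chain, one pair of bonds has a C7-C2 bond order of 1.35 and a C9-O6 bond order of 1.40. The other pair shows an O8-C7 bond order of 1.39 and a C2-C9 bond order of 1.35.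

How is the charge shared among the three atoms of the exchange? The oxygen that gives up the acetyl group starts with -0.33 e on O6 at the reactant end of the path and stands next at -0.39 e on O6 at the transition state. The oxygen that receives it has -0.44 e on O8 at the reactant end of the path and then -0.40 e on O8 at the transition state. The acetyl carbon itself has 0.54 e on C3 at the reactant end of the path and then 0.55 e on C3 at the transition state.

The last question is the shape of the step. Along the path the bonds change in one stage. Along the path O6-C3 and O8-C3 change together. On the two sides of C3, O8-C3 stands at 48% of its change in bond order at the transition state, and O6-C3 stands at 52% of its change in bond order. On average the two forming and breaking bonds stand at 50% of their change in bond order. The blind forecast that the transition state would be central holds: this is a central transition state.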